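`C[C+]([CH:3]=[CH2:7])/[CH:9]=[CH:6]/Cl`

Chlorine on C6, two hydrogens on C7 and a methyl group on the carbon midway between them: those are the groups around the reacting atoms in `C[C+]([CH:3]=[CH2:7])/[CH:9]=[CH:6]/Cl>>CC1=[CH:9][C@@H:6](Cl)[CH2:7][CH+:3]1`. The step drawn here, read from left to right, is a 4 pi electrocyclic ring closure of a pentadienyl cation.

The reactant is an open cation with five carbons in a row: C7, C3, an unlabelled carbon, C9 and C6. The unlabelled carbon is the one drawn with the positive charge, and it carries the methyl group. On one side of it stands a vinyl arm, in which C3 bears one hydrogen and is doubly bonded to the methylene end, C7. On the other side stands a chlorovinyl arm, in which C9 bears one hydrogen and is doubly bonded to C6, and C6 bears the chlorine and one hydrogen. The C9-C6 double bond is drawn trans, with the chlorine and the cationic carbon on opposite sides of it. The two ends of the chain are therefore unlike: C7 has only hydrogens on it, and C6 has a chlorine.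

Four bonds change. C7-C6 forms, joining the two ends of the chain. C7-C3 drops to a single bond, C9-C6 drops to a single bond, and the bond from C9 to the unlabelled carbon rises to a double bond.

The product is a five-membered carbon ring. C6 is now a ring carbon with a defined configuration as drawn, still bearing its chlorine and one hydrogen. C9 is doubly bonded to the carbon with the methyl group, and C3 bears the positive charge as drawn.

Counted from the reactant at its lowest located minimum: electronic energies, gas phase, geometries from B3LYP-D3(BJ)/def2-SVP throughout. 15.6 kcal/mol at B3LYP/def2-SVP, 14.4 kcal/mol at B3LYP-D3(BJ)/def2-SVP: this step's barrier moves by -1.2 kcal/mol between the two. Over 188 steps of the class, computed alike, that change has a median of -1.3 kcal/mol; its middle eight tenths run from -2.4 kcal/mol to -0.2 kcal/mol: this step lies inside that span. The barrier at B3LYP/def2-SVP with the class's median added came within 1.1 kcal/mol of the barrier at B3LYP-D3(BJ)/def2-SVP in eight of ten or more of these steps: allow for as much on a next step of the class. For this step the sum is 14.3 kcal/mol and the barrier at B3LYP-D3(BJ)/def2-SVP 14.4 kcal/mol: 0.1 kcal/mol apart, within the allowance; taken as it is, the barrier at B3LYP/def2-SVP misses that at B3LYP-D3(BJ)/def2-SVP by 1.2 kcal/mol; this step is one of the 188 steps counted.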